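The drawn reaction `C[C:2](=[O:3])[C:8](C(F)(F)F)=[C:5]=[O:1].[CH:7]#[CH:10]>>C[c:2]1[o:3][cH:7][cH:10][c:5](=[O:1])[c:8]1C(F)(F)F` places a methyl group on C2 and a trifluoromethyl group on C8, the carbon that joins C2 to the ketene carbon C5. O3 is the carbonyl oxygen on C2, O1 is the oxygen on C5, and C7 and C10 are the two hydrogen-bearing ends of the triple bond. Two bonds form, O3-C7 and C5-C10, and the ring closes through O3, C2, C8, C5, C10 and C7. As drawn, C2-C8 gains double-bond character, while O3-C2 and C8-C5 each drop to a single bond and C7-C10 drops from a triple to a double bond.

The step drawn here, read from left to right, is a [4+2] cycloaddition of an alpha-oxoketene with an alkyne to a 4H-pyran-4-one.

The forecaster reasoned that C5 would be strongly electrophilic and that the trifluoromethyl group on C8 would make it an even better acceptor. It reasoned that O3 would be much less reactive toward the alkyne, so C5-C10 should develop ahead of O3-C7. The forecaster expected a single transition state on a path in two stages, with closure of O3-C7 as the later stage. The forecaster thought that the unactivated alkyne would keep the barrier from being small, and it thought that the trifluoromethyl group and the conjugated framework would lower it. The forecaster concluded that the transition state would be central because one bond would be well advanced and the other barely started.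

Turning to the calculation, unless something else is named, an energy here is an electronic energy at B3LYP-D3(BJ)/def2-SVP in the gas phase, and a barrier is counted from the complex of the two partners. Bond orders are Wiberg bond orders in the IAO basis and charges are IAO charges.

The two new bonds, O3-C7 and C5-C10, are the ones to look at on the climb: 25% into the stretch of the path in which the bonds change, the electronic energy at B3LYP-D3(BJ)/def2-SVP in the gas phase stands at 19.3 kcal/mol above the complex of the two partners; O3-C7 is 2.24 Å long (bond order 0.13), C5-C10 is 2.16 Å long (0.25).

Where does the transition state lie? The transition state comes at 33% of the stretch of the path in which the bonds change. As for its place on the path, the blind forecast that the transition state would be central does not hold: judged by how far the bond changes have come at the transition state, 24% on average (under 40% early, over 60% late), the transition state is early; the per cent of the stretch says where it lies on the way, which is another measure.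

The height of this saddle point comes out as a 25.9 kcal/mol barrier in electronic energy above the complex of the two partners at ωB97M-V/def2-TZVP//B3LYP-D3(BJ)/def2-SVP in the gas phase. Beside it stands a 20.1 kcal/mol barrier in electronic energy above the complex of the two partners at B3LYP-D3(BJ)/def2-SVP in the gas phase. The blind forecast of 24.0 kcal/mol for the barrier in electronic energy above the complex of the two partners at B3LYP-D3(BJ)/def2-SVP in the gas phase lies 3.9 kcal/mol over the calculated value.

Do O3-C7 and C5-C10 change together or one after the other? C5-C10 reaches half of its change at 45% of the stretch of the path in which the bonds change, and O3-C7 reaches half of its change at 58% of that stretch. C5-C10 is further along than O3-C7 at the transition state. On the sequence of the two bonds, the blind forecast that C5-C10 would change before O3-C7 along the path has the numbers leaning its way: they put C5-C10 ahead, though not by enough on every measure for a firm call. The forecast that the path would run in two stages does not hold: the path runs in one stage.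

Once more the atoms to look at are O3, C7, C5 and C10: 97% into the stretch of the path in which the bonds change, the electronic energy at B3LYP-D3(BJ)/def2-SVP in the gas phase stands at 41.8 kcal/mol below the complex of the two partners; O3-C7 is 1.46 Å long (bond order 0.99), C5-C10 is 1.50 Å long (1.01). At 97% of that stretch the path is not yet at its end: the energy there lies 16.7 kcal/mol above the minimum at the product end of the path. The calculation gives a -58.5 kcal/mol reaction energy in electronic energy between the minima at the two ends of the path at B3LYP-D3(BJ)/def2-SVP in the gas phase.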